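`C[C:7]([CH3:10])=[CH:6][C-:8](C)[N+:3]#[C:1]C(F)F`

Structures before anything else. C1, the nitrile carbon, carries a difluoromethyl group, and C8 carries a methyl group; N3 stands between them. C8 is also joined to C6, C6 is joined to C7, and C7 carries two methyl groups, one of which is C10. The step as drawn: `C[C:7]([CH3:10])=[CH:6][C-:8](C)[N+:3]#[C:1]C(F)F>>C[C:7](=[CH2:10])/[CH:6]=[C:8](C)\[N:3]=[CH:1]\C(F)F`. As drawn, from left to right, this step is a [1,6] shift of hydrogen from a methyl group, cis to the dipole on the far carbon of the vinyl group, to the nitrile carbon of a C-vinyl nitrile ylide, giving a 2-azatriene.

As drawn, N3 holds the formal positive charge and C8 the formal negative one; the product has neither. H10 leaves C10 and lands on C1, so H10-C1 forms and H10-C10 breaks. In the same step, C10-C7 rises to a double bond, C6-C8 rises to a double bond, C7-C6 drops to a single bond, and C1-N3 drops to a double bond.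

Open questions for later me: how high is the barrier to this hydrogen transfer, what is the reaction energy, and how far do those numbers differ from level to level? What does the dispersion term do here?

The saddle point and the minima on both sides were optimised at B3LYP-D3(BJ)/def2-SVP in the gas phase, and every other level below is a single point on those geometries. Energies are given in electronic energy at B3LYP-D3(BJ)/def2-SVP in the gas phase and a barrier is counted from the reactant at its lowest located minimum, unless something else is named. Moving H10 from C10 to C1 means a barrier of 12.3 kcal/mol in electronic energy above the reactant at its lowest located minimum at B3LYP-D3(BJ)/def2-SVP in the gas phase. For the whole step, the calculation has a -22.5 kcal/mol reaction energy in electronic energy between the reactant and the product, each at its lowest located minimum at B3LYP-D3(BJ)/def2-SVP in the gas phase.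

Next, the dispersion term. Taking it away from the energies leaves a barrier of 13.1 kcal/mol in electronic energy above the reactant at its lowest located minimum at B3LYP/def2-SVP//B3LYP-D3(BJ)/def2-SVP in the gas phase. On the reaction side stands a -22.5 kcal/mol reaction energy in electronic energy between the reactant and the product, each at its lowest located minimum at B3LYP/def2-SVP//B3LYP-D3(BJ)/def2-SVP in the gas phase. At B3LYP-D3(BJ)/def2-SVP, in electronic energy, the D3(BJ) dispersion term moves the barrier, counted from the reactant at its lowest located minimum, by 0.8 kcal/mol: the two values count as about the same.

The last level changes functional and basis set at once. Its single points give a barrier of 14.5 kcal/mol in electronic energy above the reactant at its lowest located minimum at ωB97X-D/6-311+G(d,p)//B3LYP-D3(BJ)/def2-SVP in the gas phase. For the whole step, they give a -24.5 kcal/mol reaction energy in electronic energy between the reactant and the product, each at its lowest located minimum at ωB97X-D/6-311+G(d,p)//B3LYP-D3(BJ)/def2-SVP in the gas phase. Set against B3LYP-D3(BJ)/def2-SVP, ωB97X-D/6-311+G(d,p)//B3LYP-D3(BJ)/def2-SVP raises the barrier, counted from the reactant at its lowest located minimum, by 2.2 kcal/mol; both barriers are in electronic energy in the gas phase.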